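Notes to self, starting with what sits where. In `Br[C:6]#[N+:4][O-:8]` the chain runs from bromine to C6, then a triple bond to N4, then O8, with a formal plus on N4 and a formal minus on O8. C6 carries the bromine, and O8 carries nothing further. In `O=C[C:5](Cl)=[CH2:9]` the double bond joins C5 and C9. C9 is a bare methylene end, while C5 holds the chlorine and the formyl group.

The ends C6 and O8 must each find one carbon of that double bond, and there are exactly two ways to pair them. One pairing is the substituted carbon at oxygen path: C6-C9 and O8-C5 form, as in `Br[C:6]#[N+:4][O-:8].O=C[C:5](Cl)=[CH2:9]>>O=C[C@@:5]1(Cl)[O:8][N:4]=[C:6](Br)[CH2:9]1`, giving `O=C[C@:5]1(Cl)[CH2:9][C:6](Br)=[N:4][O:8]1`. The other pairing is the substituted carbon at carbon path: C6-C5 and O8-C9 form, as in `Br[C:6]#[N+:4][O-:8].O=C[C:5](Cl)=[CH2:9]>>O=C[C@:5]1(Cl)[C:6](Br)=[N:4][O:8][CH2:9]1`, giving `O=C[C@@:5]1(Cl)[CH2:9][O:8][N:4]=[C:6]1Br`. Both products are five-membered rings as drawn. In each of them C5 keeps its chlorine and its formyl group and gains a ring bond, to O8 in one product and to C6 in the other. Bromine stays on C6 in both. On both paths C5-C9 drops to a single bond and C6-N4 drops to a double bond.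

From the structures alone, one would expect the question to reduce to which end of the chain could tolerate C5. The forecaster reasoned that C6 would be the more demanding end. C6 on C5 should bring the bromine and the chlorine into close contact across the forming bond. The formyl group should add a second wall on that side. O8 was thought to be small and forgiving of a neighbour with two substituents. C6 on the open methylene C9 should avoid all of this. The forecaster judged that the electronic pull would be roughly balanced. The forecaster expected that the substituted carbon at oxygen path would have the lower barrier, and it expected a definite size for the gap.

The level is ωB97M-V/def2-TZVP//B3LYP-D3(BJ)/def2-SVP in the gas phase and the energies are given in electronic energy, unless something else is named; a barrier is counted from the separated molecules. On the ordering of the two paths, the blind forecast that the substituted carbon at oxygen path would have the lower barrier holds: the barrier in electronic energy above the separated molecules at ωB97M-V/def2-TZVP//B3LYP-D3(BJ)/def2-SVP in the gas phase on the substituted carbon at carbon path, 10.9 kcal/mol, is higher than that on the substituted carbon at oxygen path, 7.9 kcal/mol. The substituted carbon at oxygen path is favoured over the substituted carbon at carbon path, of the paths computed. In the calculation, the barrier in electronic energy above the separated molecules at ωB97M-V/def2-TZVP//B3LYP-D3(BJ)/def2-SVP in the gas phase of the substituted carbon at oxygen path lies 3.0 kcal/mol below that of the substituted carbon at carbon path. As for the size of that gap, the blind forecast of 3.0 kcal/mol for the gap by which the substituted carbon at oxygen path would lie below the other, both barriers taken in electronic energy above the separated molecules at ωB97M-V/def2-TZVP//B3LYP-D3(BJ)/def2-SVP in the gas phase, came out exactly right, which counts as a hit.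

Now the transition states themselves, where each path has its reacting atoms in a ring of five, with the formyl carbonyl s-cis to the reacting C5-C9 double bond. Bond orders are Wiberg bond orders in the IAO basis and charges are IAO charges, at B3LYP-D3(BJ)/def2-SVP. The transition state is early in both paths. One saddle point shows lengths of 2.18 Å for C6-C9 and 2.55 Å for O8-C5 at the transition state of the substituted carbon at oxygen path. Within that pair of bonds, at the transition state of the substituted carbon at oxygen path, O8-C5 is less advanced than C6-C9. The rival saddle point shows lengths of 2.29 Å for C6-C5 and 2.16 Å for O8-C9 at the transition state of the substituted carbon at carbon path.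

Next, the charges. Turning to the two ends of the chain, the two paths are about the same in the charge on C6 and the charge on O8, all at the transition state. The contrast belongs to the two carbons of the former double bond, which carry -0.05 e on C5 at the transition state of the substituted carbon at oxygen path and -0.27 e on C9. Their counterparts on the rival path carry -0.08 e on C5 at the transition state of the substituted carbon at carbon path and -0.21 e on C9.

Then the two rings as products. The reaction energy in electronic energy between the separate, relaxed molecules of the two sides at ωB97M-V/def2-TZVP//B3LYP-D3(BJ)/def2-SVP in the gas phase on the substituted carbon at carbon path, -51.8 kcal/mol, is higher than that on the substituted carbon at oxygen path, -57.5 kcal/mol. A second pair of barriers comes from the geometry step, where the barrier in electronic energy above the separated molecules at B3LYP-D3(BJ)/def2-SVP in the gas phase on the substituted carbon at carbon path, 6.4 kcal/mol, is higher than that on the substituted carbon at oxygen path, 2.3 kcal/mol.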